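I read the groups off the drawing first: `CO[C@H:4]1[C:2](=O)[CH:7]=[C:9]1c1ccc(C#N)cc1>>CO/[CH:4]=[C:9](/c1ccc(C#N)cc1)[CH:7]=[C:2]=O`. The left side has one non-aromatic ring, and it has four atoms as drawn. C4 carries a methoxy group and a hydrogen. C4 is bonded to both C2 and C9. C2 is the carbonyl carbon, and it keeps its oxygen on both sides. C7 carries one hydrogen and no other group. C9 carries a phenyl ring with a cyano group at the position opposite the attachment. The methoxy group therefore stands right at the bond that has to go. I commit to the list of changes now. C2-C4 breaks. C9-C4 rises to a double bond. C2-C7 rises to a double bond as well. C7-C9 drops to a single bond. The methoxy group stays on C4, and the aryl group stays on C9. On the right side the chain runs from C4 through C9 and C7 to C2, and the ring is gone. As drawn, from left to right, this step is an electrocyclic ring opening of a cyclobutenone to a vinylketene.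

Now I need energies. The saddle point and the minima on both sides were optimised at B3LYP-D3(BJ)/def2-SVP in gas phase. Every other level here is a single point on those geometries. Three questions stand open. How high is the barrier at each level? What is the reaction energy at each level? Which way, and by how much, does each level shift the barrier against the geometry's own level? One convention comes before any number: unless something else is named, an energy here is an electronic energy at B3LYP-D3(BJ)/def2-SVP in the gas phase, and a barrier is counted from the reactant at its lowest located minimum.

I begin with the geometry's own level, and the step has a barrier in electronic energy above the reactant at its lowest located minimum at B3LYP-D3(BJ)/def2-SVP in the gas phase that comes to 32.8 kcal/mol. Then I change the basis set alone, and the calculation brings a barrier in electronic energy above the reactant at its lowest located minimum at B3LYP-D3(BJ)/def2-TZVP//B3LYP-D3(BJ)/def2-SVP in the gas phase that comes to 31.5 kcal/mol. Now I change the method and the basis set at once. That single point brings a barrier in electronic energy above the reactant at its lowest located minimum at M06-2X/6-31G(d)//B3LYP-D3(BJ)/def2-SVP in the gas phase that comes to 37.3 kcal/mol. The last level on my list brings a barrier in electronic energy above the reactant at its lowest located minimum at ωB97X-D/6-311+G(d,p)//B3LYP-D3(BJ)/def2-SVP in the gas phase that comes to 37.5 kcal/mol.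

Now the reaction energies, in the same order. The geometry's own level comes with a -5.4 kcal/mol reaction energy in electronic energy between the separate, relaxed molecules of the two sides at B3LYP-D3(BJ)/def2-SVP in the gas phase. The basis set change brings a -6.6 kcal/mol reaction energy in electronic energy between the separate, relaxed molecules of the two sides at B3LYP-D3(BJ)/def2-TZVP//B3LYP-D3(BJ)/def2-SVP in the gas phase. The next single point brings a -1.8 kcal/mol reaction energy in electronic energy between the separate, relaxed molecules of the two sides at M06-2X/6-31G(d)//B3LYP-D3(BJ)/def2-SVP in the gas phase. The last one brings a -1.2 kcal/mol reaction energy in electronic energy between the separate, relaxed molecules of the two sides at ωB97X-D/6-311+G(d,p)//B3LYP-D3(BJ)/def2-SVP in the gas phase.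

That leaves the third question, and I keep the same order of levels. In electronic energy in the gas phase, the change from B3LYP-D3(BJ)/def2-SVP to B3LYP-D3(BJ)/def2-TZVP//B3LYP-D3(BJ)/def2-SVP lowers the barrier, counted from the reactant at its lowest located minimum, by 1.2 kcal/mol. I move on to the next level. In electronic energy in the gas phase, the change from B3LYP-D3(BJ)/def2-SVP to M06-2X/6-31G(d)//B3LYP-D3(BJ)/def2-SVP raises the barrier, counted from the reactant at its lowest located minimum, by 4.5 kcal/mol. One level remains. In electronic energy in the gas phase, the change from B3LYP-D3(BJ)/def2-SVP to ωB97X-D/6-311+G(d,p)//B3LYP-D3(BJ)/def2-SVP raises the barrier, counted from the reactant at its lowest located minimum, by 4.8 kcal/mol.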